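Start at the reactant end, with every bond as drawn: `O=[C:1]([N:7]=[N+:3]=[N-:2])[C:6](F)(F)F`. C1 carries the oxygen, C6 and N7, and C6 carries the three fluorines. From N7 a chain runs on through N3 to the terminal N2, with a formal positive charge on N3 and a formal negative charge on N2. On the other side of the arrow stand two molecules, `N#N` and `O=C=NC(F)(F)F`, and the full step is `O=[C:1]([N:7]=[N+:3]=[N-:2])[C:6](F)(F)F>>[N:2]#[N:3].O=[C:1]=[N:7][C:6](F)(F)F`. The step drawn here, read from left to right, is a Curtius rearrangement.

I want this written out once, atom by atom, to give the numbers something to hang on. C1 has three neighbours on the left and two on the right: the oxygen and N7. C6 is bonded to C1 on the left and to N7 on the right, so C6-C1 breaks and C6-N7 forms. N7 has C1 and N3 on the left and C1 and C6 on the right, so N7-N3 breaks as well, and N3 and N2 leave as a neutral molecule. That leaves two bonds that stay in place and change order: C1-N7 rises to a double bond and N3-N2 rises to a triple bond. The fluorines stay on C6 and the oxygen stays on C1.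

The drawing leaves the timing of all this open. So, the questions for the path. How high is the barrier? Where along the path does the transition state lie? Does the path run through one stage or several? And do N7-N3, C6-C1 and C6-N7 change together, or one after the other?

Conventions for everything below: the level is B3LYP-D3(BJ)/def2-SVP in the gas phase and the energies are given in electronic energy, unless something else is named; a barrier is counted from the minimum at the reactant end of the path. The bond orders are of Wiberg's kind, in the IAO basis and the charges are IAO charges. Three bonds carry the story along the path: C6-N7, C6-C1 and N7-N3. Each point below gives the length and bond order of all three.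

Near the start of the stretch, look at the gap between C6 and N7 and at the two bonds that have to break. At 3% of the stretch of the path in which the bonds change the electronic energy at B3LYP-D3(BJ)/def2-SVP in the gas phase is 19.3 kcal/mol above the minimum at the reactant end of the path, with C6-N7 at 2.45 Å (bond order 0.02), C6-C1 at 1.59 Å (0.84), N7-N3 at 1.45 Å (1.16).

Next, the top of the path. Where does it come? The transition state comes at 30% of the stretch of the path in which the bonds change, and judged by how far the bond changes have come, the transition state is early. How high is it? The calculation finds a barrier in electronic energy above the minimum at the reactant end of the path at B3LYP-D3(BJ)/def2-SVP in the gas phase that comes to 41.0 kcal/mol. Right beside it stands a barrier in electronic energy above the minimum at the reactant end of the path at ωB97M-V/def2-TZVP//B3LYP-D3(BJ)/def2-SVP in the gas phase that comes to 32.4 kcal/mol.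

Now the timing at the top, with N7-N3 as the bond to compare against. N7-N3 is further along than C6-C1 at the transition state, and N7-N3 is further along than C6-N7 at the transition state. As for the sequence, along the path N7-N3 changes before C6-C1, and along the path C6-N7 lags behind N7-N3. And the number of stages? The path has a single stage.

Next place to look: C6 with its two partners C1 and N7, and the gap across N7-N3. At 49% of the stretch of the path in which the bonds change the electronic energy at B3LYP-D3(BJ)/def2-SVP in the gas phase is 32.4 kcal/mol above the minimum at the reactant end of the path, with C6-N7 at 2.07 Å (bond order 0.36), C6-C1 at 1.83 Å (0.38), N7-N3 at 2.14 Å (0.11).

At 49% of that stretch the path is not yet at its end: the energy there lies 89.2 kcal/mol above the minimum at the product end of the path. For the whole step the calculation gives a reaction energy of -56.8 kcal/mol in electronic energy between the minima at the two ends of the path at B3LYP-D3(BJ)/def2-SVP in the gas phase. For steps of this kind the more reliable ωB97M-V/def2-TZVP puts the reaction energy about 8 kcal/mol lower than B3LYP-D3(BJ)/def2-SVP does, which would make it about -65 kcal/mol for this step.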